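In `Clc1ccc(/[CH:6]=[S+:1]/[O-:9])cc1.C[C:5]#[C:2]CO>>C[C:5]1=[C:2](CO)[O:9][S:1][C@@H:6]1c1ccc(Cl)cc1` two bonds have to be made, C6-C5 and O9-C2, while the multiple bonds C6-S1 and C5-C2 each have to give up one of their bonds. As drawn, from left to right, this step is a 1,3-dipolar cycloaddition of a sulfine (a thiocarbonyl oxide) to an alkyne.

The sulfine `[O-:9]/[S+:1]=[CH:6]/c1ccc(Cl)cc1` offers a chain of three reacting atoms: C6, S1 and O9. C6 carries one hydrogen and a benzene ring with a chlorine para to the point of attachment, and a double bond joins it to S1. S1 carries a formal positive charge and is joined by a single bond to O9, which carries a formal negative charge. The alkyne `C[C:5]#[C:2]CO` offers two reacting atoms, C5 and C2, joined by a triple bond. Its two ends differ: C5 carries a methyl group, and C2 carries a hydroxymethyl group. The ends of the sulfine can pair with the ends of the alkyne in two ways, and the scheme draws one of them. C6 bonds to C5, the carbon with the methyl group, and O9 bonds to C2, the carbon with the hydroxymethyl group. The alcohol oxygen and the chlorine are not among the reacting atoms, and nothing is lost from either molecule: every atom of both partners ends up in the one product.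

In that product C6-S1 is a single bond, C5-C2 is a double bond, and C6, C5, C2, O9 and S1 make up a new ring in which sulfur and oxygen stand side by side, both formally neutral. C6 now bears four different groups, hydrogen, the chlorinated benzene ring, S1 and C5, and is drawn as a stereocentre of one defined sense.

In this class two molecules meet at the saddle point; level, geometries and harmonic frequencies: B3LYP-D3(BJ)/def2-SVP; ideal gases, 298.15 K, 1 atm each; barriers count from the separated molecules. The Gibbs free energy of activation is the electronic barrier plus the changes in zero-point energy and thermal enthalpy, plus the entropy term, which is minus the temperature times the change in entropy. 4.0 kcal/mol in electronic energy, 20.9 kcal/mol in free energy: a correction of +16.9 kcal/mol. By itself the entropy term is +16.2 kcal/mol: two molecules that moved freely are one unit at the saddle point, and that motion is now vibration. 615 reactions counted for the class: a median correction of +13.8 kcal/mol, four in five between +12.6 kcal/mol and +15.3 kcal/mol; here it lies over that range. Among these reactions a correction of +13.8 kcal/mol brought the electronic barrier to the one in free energy, within a margin of 1.5 kcal/mol, in at least four cases in five. Here: 17.8 kcal/mol by the sum, 20.9 kcal/mol by the calculation: 3.1 kcal/mol apart, outside the margin. Oxidised sulfur needs a larger basis than def2-SVP. On the same geometries the more reliable ωB97M-V/def2-TZVP gives this step an electronic barrier of 15.4 kcal/mol.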